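I start with what is drawn. The whole step is `C/[N+:4]([O-:1])=[CH:7]/c1ccccc1Cl.C[C:2]#[C:8]CC#N>>C[N:4]1[O:1][C:8](CC#N)=[C:2](C)[C@@H:7]1c1ccccc1Cl`. The nitrone `C/[N+:4]([O-:1])=[CH:7]/c1ccccc1Cl` has a methyl group on N4 and an ortho-chlorophenyl group on C7. O1 sits on N4. That gives me one reacting end at O1 and the other at C7.

Now the alkynes. In `C[C:2]#[C:8]CC#N` a methyl group stands on C2 and the cyanomethyl group stands on C8. In `C[C:2]#[C:8]C(F)F` the same methyl group stands on C2 and the difluoromethyl group stands on C8. That is the one change. It sits directly on C8, an atom that gains a bond. Each group reaches C8 through a saturated carbon.

I write down what must happen. C7-C2 forms. O1-C8 forms. C7-N4 drops to a single bond. C2-C8 is drawn triple in the alkyne and double in the product. The product has a ring of five atoms.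

What would the change do? The forecaster reasoned that neither group would conjugate with the triple bond. It reasoned that each group would pull density out of the alkyne through the sigma framework. It expected that pull to bring the empty orbital of the alkyne closer to the filled orbital of the nitrone. The forecaster argued that two fluorine atoms would pull harder than one cyano group, which it mistakenly took to be set a bond further out: the cyano group, like the fluorines, stands on the saturated carbon next to C8. It expected the difluoromethyl alkyne to be the better acceptor. It assumed that the two groups would be comparable in size. The forecaster concluded that the difluoromethyl member would have the lower barrier, and it guessed a size for the gap.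

Unless something else is named, barriers are counted from the complex of the two partners and given in electronic energy, in the gas phase, at ωB97M-V/def2-TZVP//B3LYP-D3(BJ)/def2-SVP. The blind forecast that the difluoromethyl member would have the lower barrier holds: the barrier in electronic energy above the complex of the two partners at ωB97M-V/def2-TZVP//B3LYP-D3(BJ)/def2-SVP in the gas phase for the cyanomethyl member, 24.7 kcal/mol, is higher than that for the difluoromethyl member, 22.5 kcal/mol. On the size of the gap, the blind forecast of 1.3 kcal/mol for the gap by which the difluoromethyl member would lie below the other, both barriers taken in electronic energy above the complex of the two partners at ωB97M-V/def2-TZVP//B3LYP-D3(BJ)/def2-SVP in the gas phase, came out 0.9 kcal/mol too small, which counts as a hit.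

I carry one difference into the transition states: the barrier in electronic energy above the complex of the two partners at ωB97M-V/def2-TZVP//B3LYP-D3(BJ)/def2-SVP in the gas phase of the cyanomethyl member lies 2.2 kcal/mol above that of the difluoromethyl member.

Now I look at the bonds. By bond order is meant the Wiberg bond order in the IAO basis, at B3LYP-D3(BJ)/def2-SVP. The changed group stands on C8. The bond to ask about is O1-C8, and then C7-C2. How long is each one, how far has each come, and how evenly do they form? The two members are about the same in the C7-C2 distance, the O1-C8 distance, the mean share of their change in bond order that the two forming bonds have made and the synchronicity, all at the transition state. And where on the path does each saddle point stand? The transition state is early in both members.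

Where does the step end? The reaction energy in electronic energy between the minima at the two ends of the path at ωB97M-V/def2-TZVP//B3LYP-D3(BJ)/def2-SVP in the gas phase for the difluoromethyl member, -38.7 kcal/mol, and that for the cyanomethyl member, -38.4 kcal/mol, are about the same.

Last, I look at the barriers once more. The cyanomethyl member has a barrier for the cyanomethyl member of 23.3 kcal/mol in electronic energy above the complex of the two partners at B3LYP-D3(BJ)/def2-SVP in the gas phase. The difluoromethyl member has a barrier for the difluoromethyl member of 21.7 kcal/mol in electronic energy above the complex of the two partners at B3LYP-D3(BJ)/def2-SVP in the gas phase.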